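As drawn, `N[c:3]1[cH:9][cH:5]o[n:7]1` and `N[c:3]1[cH:9][c:5](O)o[n:7]1` are five-membered rings that carry an amino group on C3 and differ only in the group on C5: hydrogen in one member, hydroxy in the other. The labelled reaction of the hydrogen member is `N[c:3]1[n:7]o[cH:5][cH:9]1>>N[C:3]1=[CH:9][CH:5]2O[N:7]12`. In both members C5-N7 forms across the ring, and the product is a bicycle of a four-membered and a three-membered ring that share this new bond. The varied group therefore sits directly on an atom that gains a bond, and C5 ends with four single bonds, among them those to the ring oxygen and to N7.

The forecaster reasoned that the barrier would depend on the price of bending C5 out of the ring plane and giving up the ring's delocalization. It reasoned that lone pairs of the hydroxy oxygen could delocalize into the neighbouring bonds of C5 to oxygen and nitrogen, and that this help would increase as C5 becomes tetrahedral. The forecaster also thought that the hydroxy-bearing ring would have less delocalization to give up. It expected donation to make C5 a poorer partner for N7, but this effect should be outweighed. The forecaster concluded that the hydroxy member would have the lower barrier, by a clear margin.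

A word on conventions: energies are given in electronic energy at ωB97M-V/def2-TZVP//B3LYP-D3(BJ)/def2-SVP in the gas phase, unless something else is named, and a barrier is counted from the minimum at the reactant end of the path. On the order of the two members, the blind forecast that the hydroxy member would have the lower barrier holds: the barrier in electronic energy above the minimum at the reactant end of the path at ωB97M-V/def2-TZVP//B3LYP-D3(BJ)/def2-SVP in the gas phase for the hydroxy member, 73.9 kcal/mol, is lower than that for the hydrogen member, 90.8 kcal/mol. For the size of the difference, the blind forecast of 3.0 kcal/mol for the gap by which the hydroxy member would lie below the other, both barriers taken in electronic energy above the minimum at the reactant end of the path at ωB97M-V/def2-TZVP//B3LYP-D3(BJ)/def2-SVP in the gas phase, came out 13.9 kcal/mol too small. In the calculation, the barrier in electronic energy above the minimum at the reactant end of the path at ωB97M-V/def2-TZVP//B3LYP-D3(BJ)/def2-SVP in the gas phase of the hydroxy member lies 16.9 kcal/mol below that of the hydrogen member.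

The bond to ask about at each transition state is C5-N7, the one that ends on the substituted carbon. In what comes next, by bond order is meant the Wiberg bond order in the IAO basis, at B3LYP-D3(BJ)/def2-SVP. The optimised saddle points show that C5-N7 at the transition state of the hydrogen member, 1.86 Å, is longer than that bond at the transition state of the hydroxy member, 1.81 Å. Counted as progress, the share of its change in bond order that C5-N7 has made at the transition state of the hydrogen member, 38%, and that at the transition state of the hydroxy member, 43%, are about the same. As to position on the path, the transition state of the hydrogen member is early, and the transition state of the hydroxy member is central. At the far end of the step, the reaction energy in electronic energy between the minima at the two ends of the path at ωB97M-V/def2-TZVP//B3LYP-D3(BJ)/def2-SVP in the gas phase for the hydrogen member, 67.0 kcal/mol, is higher than that for the hydroxy member, 62.5 kcal/mol. At the level of the geometries themselves, the hydrogen member has a barrier of 93.7 kcal/mol in electronic energy above the minimum at the reactant end of the path at B3LYP-D3(BJ)/def2-SVP in the gas phase for the hydrogen member. The hydroxy member has a barrier of 76.9 kcal/mol in electronic energy above the minimum at the reactant end of the path at B3LYP-D3(BJ)/def2-SVP in the gas phase for the hydroxy member.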